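I start from the two reactions as drawn: `[H]/N=[C:9](\[CH:2]=[CH:4]/C)[NH:1]C>>[H]/N=[C:9]1\[CH-:2][C@H:4](C)[N@@H+:1]1C`, and next to it `CNc1n[nH:7][cH:8][cH:11]1>>CNC1=N[NH+:7]=[C-:8][CH2:11]1`.

I take the first reaction. One molecule goes in, `[H]/N=[C:9](\[CH:2]=[CH:4]/C)[NH:1]C`. It is an open chain. I read it from the middle. C9 is the hub. It carries three things. One is an imine nitrogen, double-bonded to C9 and holding one hydrogen. One is N1, an amine nitrogen with one hydrogen and one methyl group. One is the carbon chain: C9 is joined to C2, C2 is double-bonded to C4, and C4 ends in a methyl group. C2 and C4 hold one hydrogen each. I count the bonds to hydrogen while I am here. One on the imine nitrogen, one on N1, one on C2, one on C4, three in each of the two methyl groups. Ten.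

Now the change. N1 and C4 are the two ends of a run of four atoms: N1, C9, C2, C4. N1-C4 forms. It is the only new bond. Nothing breaks. C2-C4 drops to a single bond. The product is `[H]/N=[C:9]1\[CH-:2][C@H:4](C)[N@@H+:1]1C`. It holds a ring of four atoms. Its members are N1, C9, C2 and C4. N1 now has four bonds: to C9, to C4, to its methyl group, to its hydrogen. The drawing gives it a positive formal charge. C2 keeps its hydrogen and its two ring neighbours and is drawn with a negative formal charge. C4 has become a stereocentre, bearing its methyl group, its hydrogen, C2 and N1. The imine nitrogen stays outside the ring, still double-bonded to C9. All ten hydrogens sit where they sat.

Each barrier is counted from the minimum at the reactant end of the path; all stand at ωB97M-V/def2-TZVP on geometries from B3LYP-D3(BJ)/def2-SVP in the gas phase. Zero-point and thermal terms come from a frequency calculation at B3LYP-D3(BJ)/def2-SVP, at 298.15 K. The first reaction's barrier in kcal/mol: electronic energy 61.9; with zero-point energy 60.4; enthalpy 59.8; free energy (harmonic, 1 atm) 61.5; free energy (low modes after Grimme, 1 M) 61.2.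

Now the second reaction. Again one molecule goes in, `CNc1n[nH:7][cH:8][cH:11]1`. It is a ring of five atoms from the start. Two of the ring atoms are nitrogens, side by side. N7 is the one that holds a hydrogen. Its carbon neighbour is C8, which holds H8. Next along is C11, with one hydrogen of its own. The remaining ring carbon carries a methylamino group outside the ring. Bonds to hydrogen: three in the methyl group, one on the outer nitrogen, one on N7, one on C8, one on C11. Seven.

The change is a hop of one hydrogen between neighbours. C8-H8 breaks. C11-H8 forms. The product is `CNC1=N[NH+:7]=[C-:8][CH2:11]1`. C11 now holds two hydrogens and is joined to its ring neighbours by single bonds. C8 holds none. It is drawn with a negative formal charge, and with a double bond to N7. N7 keeps its hydrogen and takes the positive formal charge. The ring is still five atoms. The methylamino group is untouched.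

From electronic energy to free energy, the second reaction's barrier in kcal/mol reads 65.2 (electronic energy), 62.1 (zero-point energy added), 62.1 (enthalpy), 62.1 (free energy, harmonic, 1 atm), 62.1 (free energy, low modes after Grimme, 1 M). A move of the standard state from 1 atm to 1 M changes neither free-energy barrier: one species goes in and one saddle point comes out in each reaction. Apart from the standard state, the last step moves the first reaction's barrier by about -0.2 and the second's by about 0.0 kcal/mol: the low modes' treatment after Grimme.

Now I lay the drawings next to each other. I begin with what is alike. Each reactant is drawn neutral, and each product has one positive nitrogen and one negative carbon in a ring. Each molecule has a nitrogen with a methyl group on it. Then what is unlike. The first reaction makes a ring where there was none; the second has its ring at the start and keeps it. The first reaction joins a nitrogen to a carbon and leaves every hydrogen on its atom. The second moves a hydrogen from one carbon to the next and joins no two heavy atoms anew. In the first product the charged atoms sit across the ring from each other; in the second they are neighbours. The first product has a stereocentre on carbon, the second has none. Much differs.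

Side by side, in the second reaction a hydrogen is among the atoms whose bonds form or break, in the first reaction none is; both start from one molecule and end as one. The chain that closes onto its nitrogen has company: among the 2,894 reactions from one molecule with no hydrogen among the atoms whose bonds form or break, whose changing bonds close a ring of four, the zero-point step has a median of -1.9 and its first and last tenth at -3.3 and -0.8 kcal/mol: the first reaction's, -1.5 kcal/mol, lies between these two tenths. On the side of the wandering hydrogen, the second reaction's zero-point step, -3.1 kcal/mol, lies between the first and the last tenth of the 830 reactions from one molecule, where a hydrogen goes from carbon to carbon: median -3.7, first and last tenth -5.2 and -2.7 kcal/mol. Ring closure and hydrogen shift set next to each other: zero-point energy shifts the second reaction's barrier by -3.1 and the first reaction's by -1.5 kcal/mol; 1.6 kcal/mol lies between the two steps, and the lower one is the second reaction's. With the bonds to hydrogen counted off the drawings, the first reaction has ten modes above 2,500 cm-1 in the reactant and ten at the saddle point; the second has seven and six; in both the first count equals the number of bonds to hydrogen atoms. C8-H8 is the one bond to hydrogen that breaks, and the modes above 2,500 cm-1 move the first reaction's barrier by -0.2 and the second's by -4.7 kcal/mol: the second reaction's part is the lower by 4.5 kcal/mol; all other modes together move the first's by -1.3 and the second's by +1.6 kcal/mol. Looking past my two drawings, as in 79 of 100 pairs of this kind, the reaction with a hydrogen among the atoms whose bonds form or break has the lower zero-point step. In the second reaction the bond to hydrogen that is being broken has lost its stiff stretch at the saddle point: that motion has become the way over the barrier; half a quantum of a stretch near 3,000 cm-1, some 4 kcal/mol, is no longer there to be paid. Back to closure and shift next to each other, the second reaction's barrier is the higher by 3.3 kcal/mol in electronic energy; in free energy (low modes after Grimme, 1 M) no more than 1.0 kcal/mol lies between the two.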